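`C[c:1]1[nH][c:3](=O)[o:8][c:4]1O`

Two bonds carry this rearrangement: C3-C1 forms and C3-O8 breaks. The reactant `C[c:1]1[nH][c:3](=O)[o:8][c:4]1O` is a five-membered ring. In it C1 bears a methyl group and is joined to the ring nitrogen and to C4. C4 bears a hydroxyl group and is joined to the ring oxygen O8. C3 is the carbonyl carbon that stands between the nitrogen and O8. In the product `C[C@:1]1([C:4](O)=[O:8])N[C:3]1=O` C3 has left O8 and is bonded to C1, so C1, the nitrogen and C3 make up a three-membered ring. C4 and O8 now stand outside that ring as a carboxylic acid group on C1. In the drawn structures C4-O8 rises to a double bond and C4-C1 drops to a single bond. The reacting atoms C1, C3, O8 and C4 form a ring of four atoms at the transition state.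

Three things are open. Do the two bonds at C3 change in one motion or one after the other? Where on the path does the transition state lie? How high is the barrier?

Two conventions are needed for what comes next. For the bonds, charges are IAO charges and bond orders are Wiberg bond orders in the IAO basis. For the energies, unless something else is named, an energy here is an electronic energy at B3LYP-D3(BJ)/def2-SVP in the gas phase, and a barrier is counted from the minimum at the reactant end of the path.

The path is taken from the reactant end, and the place to look is C3, which has O8 on one side as its bonded neighbour and C1 across the ring as its partner to be. How do the two contacts of C3 stand at a point on the climb? The calculation gives a point there: 26% into the stretch of the path in which the bonds change, the electronic energy at B3LYP-D3(BJ)/def2-SVP in the gas phase stands at 44.2 kcal/mol above the minimum at the reactant end of the path; C3-C1 is 2.23 Å long (bond order 0.03), C3-O8 is 1.94 Å long (0.41).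

The next thing to ask is where the top of the profile stands. According to the calculation, the transition state lies at 43% of the stretch of the path in which the bonds change. The height of the profile comes out in the calculation as a barrier of 48.9 kcal/mol in electronic energy above the minimum at the reactant end of the path at B3LYP-D3(BJ)/def2-SVP in the gas phase. On the same geometries the calculation gives a barrier of 49.2 kcal/mol in electronic energy above the minimum at the reactant end of the path at ωB97M-V/def2-TZVP//B3LYP-D3(BJ)/def2-SVP in the gas phase.

Beyond the top, the same two contacts of C3 are worth a second look, now with attention to the distance across to C1, where the three-membered ring has to close, and to what remains between C3 and O8. On the product side the calculation gives this point: 75% into the stretch of the path in which the bonds change, the electronic energy at B3LYP-D3(BJ)/def2-SVP in the gas phase stands at 41.6 kcal/mol above the minimum at the reactant end of the path; C3-C1 is 1.87 Å long (bond order 0.50), C3-O8 is 2.51 Å long (0.05).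

What remains is the question of sequence between the bond to O8 and the bond to C1. The calculation finds that along the path C3-C1 lags behind C3-O8.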